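`C/[CH:6]=[C:3]1[C-:2]=[O+:1]\1>>C[CH:6]=[C:2]=[C:3]=[O:1]` The reactant as drawn is a three-membered ring of two carbon atoms and one oxygen atom, with an exocyclic ethylidene group on one ring carbon and formal charges on the other two ring atoms; the product is an open chain of cumulated double bonds that ends in a carbonyl oxygen. Read off the two drawings, C6-C2 forms, while C6-C3 and C2-O1 break.

Reactant end of the path, transition state, product end: in that order, the Wiberg orders (IAO basis, at B3LYP-D3(BJ)/def2-SVP) of the bonds that change: C6-C2 0.02, 0.50, 1.77; C6-C3 1.82, 1.21, 0.07; C2-O1 1.34, 0.53, 0.24; C3-O1 0.90, 1.37, 1.95; C3-C2 1.12, 1.33, 1.82. C2-O1 is the ring bond drawn double between the carbon with the formal negative charge and the oxygen with the formal positive charge, and C6-C2 joins the methyl-bearing carbon of the ethylidene group to that same ring carbon. In the calculation, of the bonds that form or break, C2-O1, which breaks, has come furthest at the transition state, 74% of its change in bond order, and C6-C2, which forms, least, 28%. Over the bonds that form or break (C6-C2, C6-C3 and C2-O1), and not over those that only change their order, the synchronicity at the transition state comes to 0.69; at 1 all of them would have gone through the same share of their change in bond order.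

In e, and once more in the order reactant end of the path, transition state, product end, the labelled atoms bear these IAO charges, at B3LYP-D3(BJ)/def2-SVP: C6 -0.16, -0.08, -0.01; C3 0.13, 0.23, 0.38; O1 -0.22, -0.39, -0.30; C2 0.04, -0.01, -0.27. O1 is the ring oxygen of the reactant and the terminal carbonyl oxygen of the product, bonded to C3 in both drawings. By the computed charges, among the labelled atoms O1 has become more negative by 0.17 e on the way to the transition state, more than any other. C3 is the ring carbon that carries the ethylidene group in the reactant and becomes the carbonyl carbon of the product chain; among the labelled atoms C3 has become more positive by 0.10 e on the way to the transition state, more than any other. Reactant end of the path, transition state, product end: in that order, the sum of the Wiberg orders of the changing bonds that end at one atom: O1 (C2-O1 and C3-O1): 2.24, 1.90, 2.19, the transition state's the lowest of the three; C3 (C6-C3, C3-O1 and C3-C2): 3.84, 3.91, 3.84, all three within 0.10 of each other.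

For the passage of the ethylidene carbon C6 from one ring carbon to the other with opening of the ring, the calculation gives a 46.4 kcal/mol barrier in electronic energy above the minimum at the reactant end of the path at ωB97M-V/def2-TZVP//B3LYP-D3(BJ)/def2-SVP in the gas phase.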